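Which groups sit on the reacting atoms, and what joins what? The step as drawn is `C[C:2](C)=[S+:1][O-:8].C[C:9]#[C:3]C(F)(F)F>>C[C:2]1(C)[S:1][O:8][C:9](C)=[C:3]1C(F)(F)F`

The step drawn here, read from left to right, is a 1,3-dipolar cycloaddition of a sulfine (a thiocarbonyl oxide) to an alkyne.

What does the sulfine bring? It is `C[C:2](C)=[S+:1][O-:8]`. Its carbon, C2, bears two methyl groups and is drawn with a double bond to S1. S1 carries a formal positive charge, and O8, on S1, carries a formal negative charge.

What does the alkyne bring? It is `C[C:9]#[C:3]C(F)(F)F`. The triple bond C3-C9 has different groups at its two ends: a trifluoromethyl group on C3 and a methyl group on C9.

What stands on the product side? One molecule, `C[C:9]1=[C:3](C(F)(F)F)[C:2](C)(C)[S:1][O:8]1`, with a ring of five atoms: C2, S1, O8, C9 and C3.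

Which bonds are new? Two bonds form. C2-C3 joins the sulfine's carbon to the alkyne carbon bearing the trifluoromethyl group, and O8-C9 joins the sulfine's oxygen to the alkyne carbon bearing the methyl group.

Which bonds are gone? No link between two atoms is lost outright. C2-S1 drops to a single bond, and C3-C9 is drawn as a double bond in the product. The formal charges on S1 and O8 are gone as well, and the product is drawn neutral.

Everything here is at B3LYP-D3(BJ)/def2-SVP in the gas phase, the geometries and harmonic frequencies too; both reaction energies are taken between the separate, relaxed molecules of the two sides, the reactant side's energy being taken off the product side's; the class is one in which two molecules become one; each species counts as an ideal gas at 1 atm, 298.15 K. This step's reaction energy: -63.8 kcal/mol in electronic energy, -46.2 kcal/mol in free energy; the correction is +17.6 kcal/mol. +14.6 kcal/mol is the entropy term by itself: two freely moving molecules have become one, which trades translation and rotation for vibration; zero-point energy and thermal enthalpy make up the other +3.0 kcal/mol of the correction. Whatever the class, over 22,021 computed steps in which two molecules become one, the largest with 28 non-hydrogen atoms, the corrections centre on a median of +18.1 kcal/mol, with four in five between +16.1 kcal/mol and +19.7 kcal/mol; for a similar step of a class not counted here: add 18.1 kcal/mol to its electronic reaction energy; margin 2.0 kcal/mol. That count is mostly of cycloadditions, though, and a whole class of any kind can lie outside its margin, often at about 15 kcal/mol. Set apart as this class, 679 counted steps show a median correction of +17.8 kcal/mol, with +16.3 kcal/mol to +19.2 kcal/mol for four in five; this step's own correction lies inside that range. The finer rule puts the reaction energy in free energy of a further step of the class at its electronic reaction energy plus 17.8 kcal/mol, margin 1.5 kcal/mol (how far that range reaches from its median); it is the correction's spread that the margin measures: how accurate the reaction energy is at this level is another matter. For this step the count of molecules alone leads to -45.7 kcal/mol, the calculation to -46.2 kcal/mol: a gap of 0.5 kcal/mol, inside the count's margin of 2.0 kcal/mol. The class's rule yields -63.8 kcal/mol plus 17.8 kcal/mol, that is -46.0 kcal/mol, and leaves 0.2 kcal/mol to the computed -46.2 kcal/mol: inside the class's margin of 1.5 kcal/mol; on this step the class's rule is the closer of the two. The def2-SVP basis is too small for the bonds of oxidised sulfur. This step's electronic reaction energy is better taken from ωB97M-V/def2-TZVP, which on the same geometries gives -52.6 kcal/mol.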